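Notes for later. Bonds to make in `CC(=O)O/[CH:3]=[CH:8]/[CH:7]=[CH2:6].O=C[C:4](F)=[CH2:1]>>CC(=O)O[C@@H:3]1[CH:8]=[CH:7][CH2:6][CH2:1][C@@:4]1(F)C=O`: C6-C1 and C3-C4. Nothing breaks outright as drawn. C1-C4, C6-C7 and C8-C3 each drop to a single bond, and C7-C8 rises to a double bond.

Reading the product off the labels: C3, C8, C7, C6, C1 and C4 close a six-membered ring. C3 still carries the acetoxy group, and C4 still carries the fluorine and the formyl group. The new bond C3-C4 therefore joins the two substituted ring carbons.

The step drawn here, read from left to right, is a Diels-Alder reaction.

The saddle point in these notes is the exo one, with the formyl group s-cis to the C1-C4 double bond; the reacting atoms form a ring of six atoms there. It and the minima on both sides were optimised at B3LYP-D3(BJ)/def2-SVP in the gas phase. Every other level here is a single point on those geometries.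

The open points are plain ones. What does B3LYP-D3(BJ)/6-31G(d) do to the barrier of this one saddle point? What does B3LYP-D3(BJ)/def2-TZVP do to it? And how high is the barrier at each of the three levels?

Bookkeeping for everything below: unless something else is named, barriers are counted from the separated molecules and given in electronic energy, in the gas phase, at B3LYP-D3(BJ)/def2-SVP.

Shifts come first, taking the basis sets one after another. For the first single point, with B3LYP-D3(BJ)/def2-SVP as the reference, B3LYP-D3(BJ)/6-31G(d)//B3LYP-D3(BJ)/def2-SVP moves the barrier, counted from the separated molecules, by no more than 0.7 kcal/mol, in electronic energy in the gas phase: the two values count as about the same. For the second single point, with B3LYP-D3(BJ)/def2-SVP as the reference, B3LYP-D3(BJ)/def2-TZVP//B3LYP-D3(BJ)/def2-SVP gives a barrier, counted from the separated molecules, that is 3.8 kcal/mol higher, in electronic energy in the gas phase.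

Now the barriers themselves. The geometry's own level has a barrier of 10.2 kcal/mol above the separated molecules, in electronic energy at B3LYP-D3(BJ)/def2-SVP in the gas phase. In the same order, the calculation arrives at a barrier of 9.5 kcal/mol above the separated molecules, in electronic energy at B3LYP-D3(BJ)/6-31G(d)//B3LYP-D3(BJ)/def2-SVP in the gas phase for the first single point. The second single point comes out with a barrier of 14.0 kcal/mol above the separated molecules, in electronic energy at B3LYP-D3(BJ)/def2-TZVP//B3LYP-D3(BJ)/def2-SVP in the gas phase.

The two ends of the path are a separate question: what does the product come to against the reactants at each level? The geometry's own level shows a reaction energy that comes to -44.3 kcal/mol between the separate, relaxed molecules of the two sides, in electronic energy at B3LYP-D3(BJ)/def2-SVP in the gas phase. The first single point shows a reaction energy that comes to -44.6 kcal/mol between the separate, relaxed molecules of the two sides, in electronic energy at B3LYP-D3(BJ)/6-31G(d)//B3LYP-D3(BJ)/def2-SVP in the gas phase. The second single point shows a reaction energy that comes to -36.5 kcal/mol between the separate, relaxed molecules of the two sides, in electronic energy at B3LYP-D3(BJ)/def2-TZVP//B3LYP-D3(BJ)/def2-SVP in the gas phase. Outside that comparison, ωB97M-V/def2-TZVP, which benchmarks usually find more accurate, gives this step a barrier of 18.7 kcal/mol and a reaction energy of -47.1 kcal/mol on the same geometries.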